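Two aldehydes meet the same ring, `Br[c:9]1[cH:5][cH:4][cH:8]o1`, a furan with bromine on C9 and hydrogen on C8, the two carbons that flank the ring oxygen. The reaction as drawn for the first member is `Br[c:9]1o[cH:8][cH:4][cH:5]1.CC(=O)OC[CH:7]=[O:6]>>CC(=O)OC[C@@H:7]1[C@@:9]2(Br)O[C@H:8]([CH:4]=[CH:5]2)[O:6]1`. Its aldehyde, `CC(=O)OC[CH:7]=[O:6]`, carries an acetoxymethyl group on the carbonyl carbon C7. The second member uses `[O:6]=[CH:7]C(F)F`, with a difluoromethyl group on that same C7, and the rest of the drawing stays as it was. C9-C7 forms between the bromine-bearing ring carbon and the aldehyde carbon, and C8-O6 forms between the hydrogen-bearing ring carbon and the aldehyde oxygen. The varied group thus sits directly on an atom that gains a bond. The two new bonds bridge the furan ring and give the bicyclic product, drawn for the first member as `CC(=O)OC[C@H:7]1[O:6][C@H:8]2[CH:4]=[CH:5][C@:9]1(Br)O2`. In that product C5-C4 rises to a double bond, while C9-C5, C4-C8 and C7-O6 each drop to a single bond.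

From the structures alone, the forecaster reasoned that the electrophilicity of the aldehyde carbon would govern the barrier. It reasoned that a group pulling electrons from the carbonyl would bring its empty orbital closer to the filled orbital of the furan. Two fluorines on the carbon next to C7 were expected to exert a strong pull. A single ester oxygen on that carbon should pull distinctly less in the acetoxymethyl group. The forecaster concluded that the difluoromethyl member would have the lower barrier, and it guessed the size of the gap as well.

The setting, unless another is named: electronic energy, ωB97M-V/def2-TZVP//B3LYP-D3(BJ)/def2-SVP, the gas phase, with a barrier measured from the separated molecules. On the order of the two barriers, the blind forecast that the difluoromethyl member would have the lower barrier holds: the barrier in electronic energy above the separated molecules at ωB97M-V/def2-TZVP//B3LYP-D3(BJ)/def2-SVP in the gas phase for the difluoromethyl member, 18.4 kcal/mol, is lower than that for the acetoxymethyl member, 20.8 kcal/mol. The blind forecast of 3.0 kcal/mol for the gap by which the difluoromethyl member would lie below the other, both barriers taken in electronic energy above the separated molecules at ωB97M-V/def2-TZVP//B3LYP-D3(BJ)/def2-SVP in the gas phase, came out 0.6 kcal/mol too large, which counts as a hit. In the calculation, the barrier in electronic energy above the separated molecules at ωB97M-V/def2-TZVP//B3LYP-D3(BJ)/def2-SVP in the gas phase of the acetoxymethyl member lies 2.4 kcal/mol above that of the difluoromethyl member.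

In each member the reacting atoms form a ring of six atoms at the transition state, endo in shape. The one change stands on C7. The bonds to ask about are C9-C7, at that very atom, and then C8-O6, at the oxygen bonded to it. By bond order is meant the Wiberg bond order in the IAO basis, at B3LYP-D3(BJ)/def2-SVP. For these two bonds, the two members are about the same in the C9-C7 distance, the C8-O6 distance, the share of its change in bond order that C9-C7 has made and the share of its change in bond order that C8-O6 has made, all at the transition state. On the position of the saddle point along the path, the transition state is central in both members. At the end of the step, the reaction energy in electronic energy between the separate, relaxed molecules of the two sides at ωB97M-V/def2-TZVP//B3LYP-D3(BJ)/def2-SVP in the gas phase for the acetoxymethyl member, -3.2 kcal/mol, is higher than that for the difluoromethyl member, -5.0 kcal/mol. With the method used for the geometries, the barrier in electronic energy above the separated molecules at B3LYP-D3(BJ)/def2-SVP in the gas phase for the acetoxymethyl member, 18.2 kcal/mol, is higher than that for the difluoromethyl member, 16.4 kcal/mol.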